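`C[C:1](=O)[O:3][C:7](C)=[C:9](C)C`

Which bonds have to be made and broken among C1, O3, C7 and C9 in `C[C:1](=O)[O:3][C:7](C)=[C:9](C)C>>C[C:1](=O)[C:9](C)(C)[C:7](C)=[O:3]`? This step is classed by the bonds that change in it: a carbon-carbon bond forms, a carbon-oxygen bond breaks, a carbon-oxygen single bond becomes a double bond and a carbon-carbon double bond becomes a single bond; the other members are steps that start from one molecule, taken from a public data set and computed anew, that share this pattern. The sorting looks at the changing bonds and at which of them share an atom, at nothing beyond in the molecule; the members hold up to 10 non-hydrogen atoms.

What is the starting molecule? It is an ester. C1 is its carbonyl carbon, bearing a methyl group and a doubly bonded oxygen, and O3 is the oxygen that links C1 to C7. C7 carries one methyl group and a double bond to C9, and C9 carries two methyl groups.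

What changes at these four atoms? C1-O3 breaks and a new bond C1-C9 forms, which takes the acetyl group off O3 and puts it on C9. C7-O3 rises to a double bond, and C7-C9 drops to a single bond.

What is new in the product? It is a diketone. C9 now bears two methyl groups, C7 and C1, and O3 is the oxygen of a new carbonyl group at C7, which keeps its methyl group.

What do the reacting atoms form at the saddle point? There C1, O3, C7 and C9 form a ring of four atoms.

B3LYP-D3(BJ)/def2-SVP, gas phase, for energies, geometries and harmonic frequencies alike; in this class one molecule passes through the saddle point, and both barriers count from the minimum at the reactant end of the path. The zero-point energy is the vibrational energy left at absolute zero; the saddle point's share less the starting point's is added to the electronic barrier. With zero-point energy the barrier of this step reads 42.4 kcal/mol, in electronic energy 43.8 kcal/mol: they differ by the correction, -1.4 kcal/mol. 79 steps of the class are counted: their median correction is -2.3 kcal/mol, and four of five run from -3.1 kcal/mol to -1.4 kcal/mol; this step's correction lies at the upper end of that range. A margin of 0.9 kcal/mol around the electronic barrier less 2.3 kcal/mol took in at least four in five of these steps: keep it for a further step. For this step the median correction gives 41.5 kcal/mol, the computed barrier 42.4 kcal/mol: a gap of 0.9 kcal/mol, inside the margin.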